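Student: How would I work out, from the structures alone, what this rearrangement costs and what it gives back?

Here is the problem as it is set. Consider the step `C=[C:3](C)[N:8](N)/[C:7](C)=[N:5]/N>>C=[C:3](C)[N:5](N)/[C:7](C)=[N:8]\N`. Find the barrier and the reaction energy. On the convention: what follows is electronic energy at B3LYP-D3/TZVP in the gas phase wherever nothing else is named, with each barrier counted from the reactant as the data set optimised it on its own. The saddle point and the energies, at B3LYP-D3/TZVP, come from the RGD1 data set, which assigned the saddle point to this reaction with a trained classifier and reports no path followed from it at a DFT level; ours, on the data set's geometries, are the bond orders and charges, at B3LYP-D3(BJ)/def2-SVP.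

Now the solution, beginning with the drawn structures. In the reactant `C=[C:3](C)[N:8](N)/[C:7](C)=[N:5]/N`, C3 is the inner carbon of a propenyl group: it carries a methyl group and a double bond to a terminal methylene carbon, and it is bonded to N8. N8 bears an amino group and is also bonded to C7. C7 carries a methyl group and a double bond to N5, and N5 bears an amino group of its own. In the product `C=[C:3](C)[N:5](N)/[C:7](C)=[N:8]\N`, C3 sits on N5, and the double bond from C7 goes to N8. Comparing the two drawings, C3-N5 forms and N8-C3 breaks. N8-C7 rises to a double bond, and C7-N5 drops to a single bond. The four reacting atoms C3, N8, C7 and N5 make up a ring of four atoms at the transition state. Apart from the labels and the geometry about the double bond, the two sides show the same pattern of groups.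

What kind of saddle point does that suggest? The forecaster reasoned that the two nitrogens are electronically alike, since each bears an amino group. It thought that the methyl groups would change the picture only slightly. From this it expected a saddle point with the two bonds to C3 almost equal in length, both strongly stretched, and the breaking one expected to be slightly the longer.

For the geometry, the calculation gives lengths of 1.74 Å for C3-N5 and 1.78 Å for N8-C3 at the transition state. On the forming bond: the forecast of 1.98 Å for C3-N5 came out 0.24 Å too long. On the breaking bond: the forecast of 2.02 Å for N8-C3 came out 0.24 Å too long.

How much bonding does C3 keep to each nitrogen? A word on definitions: the bond orders are of Wiberg's kind, in the IAO basis and the charges are IAO charges, at B3LYP-D3(BJ)/def2-SVP on the data set's geometries. The calculation gives a bond order of 0.60 for C3-N5 at the transition state and a bond order of 0.55 for N8-C3. For the two bonds from C7 it gives a bond order of 1.39 for N8-C7 and a bond order of 1.43 for C7-N5. On the position of the saddle point: this is a central transition state.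

How high is the barrier? The forecaster argued that a shift through four centres should be costly. It pictured the angle at C7 as compressed, and it thought that C3 would have to share its bonding between both nitrogens while conjugation would be partly given up. It also reasoned that the two sides are near images of each other in bonding, so it expected no pull from the reaction energy to ease the climb.

The calculation gives a barrier of 51.3 kcal/mol in electronic energy at B3LYP-D3/TZVP in the gas phase (above the reactant as the data set optimised it on its own). On the barrier: the blind forecast of 42.0 kcal/mol for the barrier in electronic energy at B3LYP-D3/TZVP in the gas phase (above the reactant as the data set optimised it on its own) came out 9.3 kcal/mol too low.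

What is left is the balance between the two sides. The calculation gives a 0.0 kcal/mol reaction energy in electronic energy at B3LYP-D3/TZVP in the gas phase (between the molecules of the two sides, each as the data set optimised it on its own). For the way back it gives a reverse barrier in electronic energy at B3LYP-D3/TZVP in the gas phase (above the product as the data set optimised it on its own) that comes to 51.3 kcal/mol.

The answer: a barrier of 51.3 kcal/mol in electronic energy at B3LYP-D3/TZVP in the gas phase (above the reactant as the data set optimised it on its own); a reaction energy of 0.0 kcal/mol in electronic energy at B3LYP-D3/TZVP in the gas phase (between the molecules of the two sides, each as the data set optimised it on its own).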